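`Cl[C:3]1=[CH:1][CH:9]=[CH:8]C1.CC/[CH:5]=[CH:6]/C=O>>CC[C@H:5]1[C@:3]2(Cl)C[C@@H:8]([CH:9]=[CH:1]2)[C@@H:6]1C=O`

`Cl[C:3]1=[CH:1][CH:9]=[CH:8]C1.CO/[CH:5]=[CH:6]/C=O>>CO[C@H:5]1[C@:3]2(Cl)C[C@@H:8]([CH:9]=[CH:1]2)[C@@H:6]1C=O`

Taken from left to right as drawn, the one reaction is a Diels-Alder reaction and so is the other.

The ethyl member and the methoxy member start from the same ring: five carbons, chlorine on C3, double bonds at C3-C1 and C9-C8, and a methylene carbon linking C3 and C8. Beside that ring on the left-hand side stands an aldehyde with a C5-C6 double bond and its formyl group on C6. The right-hand side is one bicyclic molecule: a six-membered ring of C3, C5, C6, C8, C9 and C1, with the methylene carbon as a one-carbon bridge between C3 and C8. Two bonds are new, C3-C5 and C8-C6. C3-C1, C9-C8 and C5-C6 each drop to a single bond, and C1-C9 rises to a double bond. No bond is gone outright: atoms joined on the left-hand side stay joined on the right-hand side. One group changes between the two: C5 carries ethyl in the ethyl member and methoxy, attached through its oxygen, in the methoxy member. On each side that group sits directly on an atom whose bonds change: at one end of the C5-C6 double bond on the left-hand side, and on the ring carbon joined to C3 and C6 on the right-hand side.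

The same structures, those optimised at B3LYP-D3(BJ)/def2-SVP, are used at both levels; for both members the reaction energy is taken between the separate, relaxed molecules of the two sides, right-hand side less left-hand side; the reaction energies compared are electronic ones, for the gas phase; lower means further towards the negative; at 1.0 kcal/mol or less apart, two reaction energies are too close to call.

For the reaction energy at M06-2X/def2-TZVP the calculation returns -25.0 kcal/mol for the ethyl member and -18.6 kcal/mol for the methoxy member, so that the ethyl member lies 6.4 kcal/mol lower.

The ethyl member's reaction energy at ωB97M-V/def2-TZVP amounts to -29.1 kcal/mol, the methoxy member's to -22.9 kcal/mol: the ethyl member is lower in reaction energy by 6.2 kcal/mol.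

Run the methoxy member's reaction forwards and the ethyl member's backwards, on paper: the energy of that exchange is the methoxy member's reaction energy less the ethyl member's.

As the level changes, the ethyl member's reaction energy shifts by -4.1 kcal/mol, the methoxy member's by -4.3 kcal/mol; the difference reads +6.4 kcal/mol at M06-2X/def2-TZVP and +6.2 kcal/mol at ωB97M-V/def2-TZVP and so changes by 0.2 kcal/mol.

From 3,823 reactions of this class 3,579 pairs were formed and counted: by size, reaction energies shift by 2.6 kcal/mol in the median and differences change by 0.2 kcal/mol; eight in ten differences change by no more than 0.4 kcal/mol; for the 2,149 pairs that can be ranked at M06-2X/def2-TZVP, the ranking at ωB97M-V/def2-TZVP is the same in 2,058, reversed in none and too close to call in 91; this pair is part of that count.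

On a further pair from this class, the difference at ωB97M-V/def2-TZVP can be put equal to the one at M06-2X/def2-TZVP, a rule that is off by 0.4 kcal/mol or less eight times out of ten; in 2,058 of the 2,149 ranked pairs the lower member stays the same; the 0.2 kcal/mol of a difference compares with 2.6 kcal/mol for a reaction energy on its own: at least double; whether either level is right in itself, these counts do not say.

For this pair the rule is off by 0.2 kcal/mol, a miss within the 0.4 kcal/mol that covers eight pairs in ten; the ranking is the same both times: the ethyl member lies lower at M06-2X/def2-TZVP and at ωB97M-V/def2-TZVP.

How often such an estimate holds was counted on some computed cases of the class; for further cases it may hold less often.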